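Two bonds have to be made in `N#Cc1ccc([N:2]=[N+:9]=[N-:8])cc1.C/[CH:5]=[CH:1]\CC#N>>C[C@@H:5]1[N:8]=[N:9][N:2](c2ccc(C#N)cc2)[C@@H:1]1CC#N`: N2-C1 and N8-C5. I see no bond that has to break outright. C1-C5 drops to a single bond. N2-N9 drops to a single bond too. As drawn, from left to right, this step is a 1,3-dipolar cycloaddition of an azide to an alkene.

I start with the azide end. N2 is the nitrogen that carries the aryl ring. That ring has a cyano group para to N2. N8 is the terminal nitrogen, and it carries nothing else. N9 stands between N2 and N8. So the chain N2, N9, N8 is three atoms long, and each of its ends takes a new bond.

Now the alkene. C1 carries a cyanomethyl group and one hydrogen. C5 carries a methyl group and one hydrogen. C1 and C5 are the two atoms of the double bond. So the aryl-bearing N2 goes to the carbon with the cyanomethyl group, and N8 goes to the carbon with the methyl group. I take that straight from the labels.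

The product holds a ring of five atoms: C1, C5, N8, N9 and N2. N2 still bears the aryl ring there. C1 still bears the cyanomethyl group, and C5 still bears the methyl group. Both cyano groups stay as drawn.

That settles the drawing. Now I need numbers, and I fix what they mean. What follows is electronic energy at B3LYP-D3(BJ)/def2-SVP in the gas phase, with each barrier counted from the complex of the two partners, wherever nothing else is named. The bond orders are of Wiberg's kind, in the IAO basis and the charges are IAO charges.

Where does the transition state lie? The transition state comes at 44% of the stretch of the path in which the bonds change. How far have the two new bonds come by then? The two forming bonds have made 36% of their change in bond order at the transition state, on average: by that measure (under 40% early, over 60% late) it is early; where it lies on the way, in per cent of the stretch, is another measure. I look at N2-C1 and N8-C5 at that point. 44% of the way along the stretch of the path in which the bonds change, the electronic energy at B3LYP-D3(BJ)/def2-SVP in the gas phase lies 19.3 kcal/mol above the complex of the two partners; N2-C1 measures 2.19 Å (bond order 0.31), N8-C5 measures 2.07 Å (0.39).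

How high is the barrier? The calculation gives a barrier of 19.3 kcal/mol above the complex of the two partners, in electronic energy at B3LYP-D3(BJ)/def2-SVP in the gas phase. Beside it stands a barrier of 24.6 kcal/mol above the complex of the two partners, in electronic energy at ωB97M-V/def2-TZVP//B3LYP-D3(BJ)/def2-SVP in the gas phase. Along the path the bonds change in one stage.

I look at N2-C1 and N8-C5 once more. 99% of the way along the stretch of the path in which the bonds change, the electronic energy at B3LYP-D3(BJ)/def2-SVP in the gas phase lies 10.7 kcal/mol below the complex of the two partners; N2-C1 measures 1.62 Å (bond order 0.88), N8-C5 measures 1.51 Å (0.96). The path goes on beyond the point at 99% of that stretch: the energy there is still 10.7 kcal/mol above the minimum at the product end of the path. The step has a reaction energy that comes to -21.4 kcal/mol between the minima at the two ends of the path, in electronic energy at B3LYP-D3(BJ)/def2-SVP in the gas phase.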